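Look at the reactant `CC(C)/[CH:9]=[CH:6]/[CH2:4][O:5][C:8]#[N:2]` as drawn. An isopropyl group sits on C9, the alkene runs between C9 and C6, and the methylene C4 carries the oxygen O5 of a cyanate group, whose carbon C8 is triply bonded to N2. Which bonds must change to reach `CC(C)[C@@H:9]([CH:6]=[CH2:4])[N:2]=[C:8]=[O:5]`? N2-C9 forms and O5-C4 breaks. C4-C6 and O5-C8 rise to double bonds, C6-C9 drops to a single bond, and C8-N2 drops from a triple to a double bond. The reacting atoms form a ring of six at the transition state.

What would you guess before any number? The forecaster reasoned that no separation of charge is needed, so the barrier should depend on the cost of reaching the cyclic arrangement. It reasoned that the isopropyl group on C9 should push the barrier up slightly. The forecaster judged that the change from cyanate to isocyanate should release a good deal of energy by itself. It expected the move of the alkene from an internal to a terminal position to give some of that back.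

Now you need a convention: barriers are counted from the reactant at its lowest located minimum; unless something else is named they are given in electronic energy, in the gas phase, at ωB97M-V/def2-TZVP//B3LYP-D3(BJ)/def2-SVP. For this saddle point the calculation gives a 17.6 kcal/mol barrier in electronic energy above the reactant at its lowest located minimum at ωB97M-V/def2-TZVP//B3LYP-D3(BJ)/def2-SVP in the gas phase. On the height of the climb, the blind forecast of 22.0 kcal/mol for the barrier in electronic energy above the reactant at its lowest located minimum at ωB97M-V/def2-TZVP//B3LYP-D3(BJ)/def2-SVP in the gas phase came out 4.4 kcal/mol too high. The two sides of the equation are separated by a reaction energy in electronic energy between the separate, relaxed molecules of the two sides at ωB97M-V/def2-TZVP//B3LYP-D3(BJ)/def2-SVP in the gas phase that comes to -26.1 kcal/mol. The blind forecast of -20.0 kcal/mol for the reaction energy in electronic energy between the separate, relaxed molecules of the two sides at ωB97M-V/def2-TZVP//B3LYP-D3(BJ)/def2-SVP in the gas phase came out 6.1 kcal/mol too high.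

Is that one barrier the only correct number for this saddle point? Walk through the kinds of energy. With vibrations included, going from electronic energy to electronic energy with zero-point energy at B3LYP-D3(BJ)/def2-SVP in the gas phase lowers the barrier, counted from the reactant at its lowest located minimum, by 1.2 kcal/mol. One step on, going from electronic energy to enthalpy at B3LYP-D3(BJ)/def2-SVP in the gas phase lowers the barrier, counted from the reactant at its lowest located minimum, by 1.6 kcal/mol. Then you reach a 17.8 kcal/mol barrier in free energy (harmonic, 1 atm) above the reactant at its lowest located minimum at ωB97M-V/def2-TZVP//B3LYP-D3(BJ)/def2-SVP in the gas phase. What is the treatment of low modes after Grimme? Each vibration's entropy is placed between that of a harmonic oscillator and that of a free rotor, closer to the rotor the softer the vibration, while zero-point energy and enthalpy stay harmonic. Treated that way, the same saddle point has a 17.2 kcal/mol barrier in free energy (low modes after Grimme, 1 atm) above the reactant at its lowest located minimum at ωB97M-V/def2-TZVP//B3LYP-D3(BJ)/def2-SVP in the gas phase. At the other standard state you find a 17.2 kcal/mol barrier in free energy (low modes after Grimme, 1 M) above the reactant at its lowest located minimum at ωB97M-V/def2-TZVP//B3LYP-D3(BJ)/def2-SVP in the gas phase.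

And from where do you count? Starting from the other zero, the calculation has a 17.6 kcal/mol barrier in electronic energy above the minimum at the reactant end of the path at ωB97M-V/def2-TZVP//B3LYP-D3(BJ)/def2-SVP in the gas phase.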